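Straight off the drawing, `CC(C)C[C-:5]([CH:7]=[CH2:9])[N+:2]#[C:6]C>>CC(C)C[C:5]1=[CH:7][CH2:9][C:6](C)=[N:2]1`, C5 bears an isobutyl group and a vinyl group made up of C7 and C9, and its third neighbour is N2, while C6 carries a methyl group and is triple-bonded to N2. As drawn, from left to right, this step is a 1,5-electrocyclisation of a C-vinyl nitrile ylide. The reactant is an open chain with a formal minus charge on C5 and a formal plus charge on N2. C7 holds one hydrogen, and C9, the vinyl terminus, holds two. The product is a neutral five-membered ring made of C5, C7, C9, C6 and N2, with nitrogen as its single heteroatom. The new bond is C6-C9, formed between the methyl-bearing carbon and the vinyl terminus, and it closes the ring. C5-C7 rises to a double bond. C7-C9 drops to a single bond. The carbon-nitrogen triple bond of the reactant is drawn as a double bond in the product, and no atom loses a partner as drawn. In the ring, C9 is the one carbon with two hydrogens, set between C7 and C6. C6 now has three neighbours: its methyl carbon, N2 and C9. The comparison is of electronic energies in the gas phase; reaction energies are differences between the reactant and the product, each at its lowest located minimum; the geometries come from B3LYP-D3(BJ)/def2-SVP and stay the same at both levels. For this step the calculation gives a reaction energy of -42.7 kcal/mol at B3LYP-D3(BJ)/def2-SVP and of -52.3 kcal/mol at ωB97M-V/def2-TZVP, a shift of -9.6 kcal/mol. For this class (99 counted steps), the median shift is -8.9 kcal/mol and eight of ten fall between -9.8 kcal/mol and -7.5 kcal/mol; this step is among those counted and lies inside that span. For a further step in this class, take 8.9 kcal/mol off its reaction energy at B3LYP-D3(BJ)/def2-SVP to estimate the one at ωB97M-V/def2-TZVP, with a margin of 1.4 kcal/mol, that span's farthest reach from its median; the margin is on the shift between the two levels alone, not on how accurate either level is. Applied to this step, the rule turns -42.7 kcal/mol into -51.6 kcal/mol (less 8.9 kcal/mol); the calculation at ωB97M-V/def2-TZVP has -52.3 kcal/mol, a gap of 0.7 kcal/mol, inside the margin.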